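In `C/[C:3](=[CH:5]/[C:1](CC#N)=[O:7])[O:9][SiH3:8]>>C[C:3](/[CH:5]=[C:1](/CC#N)[O:7][SiH3:8])=[O:9]`, the bond to be made is O7-Si8 and the bond to be broken is O9-Si8.

As drawn, from left to right, this step is a 1,5-shift of a silyl group between the two oxygens of a silyl enol ether of a 1,3-dicarbonyl compound.

What is the molecule on the left? It is a silyl enol ether. O9 carries the silyl group, whose silicon Si8 also bears three hydrogens. C3, bonded to O9, carries a methyl group and stands in a double bond to C5. C5 bears one hydrogen and joins C3 to C1, a ketone carbon with O7 as its carbonyl oxygen. The third neighbour of C1 is a methylene carbon that carries the cyano group.

What is the molecule on the right? Here O7 carries the silyl group, and the molecule is again a silyl enol ether, with O9 as the carbonyl oxygen on C3, now the ketone carbon.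

Which bonds of the chain change as drawn? C1-C5 rises to a double bond and C5-C3 drops to a single bond. C3-O9 rises to a double bond and O7-C1 drops to a single bond.

How do the drawn double bonds place the oxygens? Across C3-C5 in the reactant, O9 stands cis to C1. Across C1-C5 in the product, O7 stands cis to C3.

Each barrier stands above the reactant at its lowest located minimum; all barriers rest on electronic energies from B3LYP-D3(BJ)/def2-SVP; no structure was relaxed in a solvent model: each such model acts on the gas-phase geometries as they are.

In a conductor-like polarizable continuum model of acetonitrile this step's barrier is 3.9 kcal/mol; in the SMD (solvation model based on density) continuum model of acetonitrile it is 3.6 kcal/mol, and the shift is -0.3 kcal/mol.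

In the class as counted, 171 steps, a median shift of -0.2 kcal/mol is found, and a span of -0.3 kcal/mol to -0.2 kcal/mol for eight of ten; this step is one of the counted; it lies at the lower edge of that span.

If a further step of this class is in question, take 0.2 kcal/mol off the value in the conductor-like model of acetonitrile, and the result estimates that step's barrier in the SMD model of acetonitrile, plus or minus 0.1 kcal/mol, the span's greatest distance from the median; such a margin leaves each model's own error aside.

For the step at hand, 3.9 kcal/mol less 0.2 kcal/mol gives 3.7 kcal/mol; the barrier computed in the SMD model of acetonitrile is 3.6 kcal/mol; the two lie 0.1 kcal/mol apart, inside the margin; the barrier in the conductor-like model of acetonitrile, left as it is, lies 0.3 kcal/mol from the value computed in the SMD model of acetonitrile.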